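Put this step on the board with me: `C[N+:7](C)([O-:2])[C:4]1(C2CC2)CC[CH2:9]1>>C[N:7](C)[OH:2].C1CC1[C:4]1=[CH:9]CC1`. What came to the forecaster's mind on seeing these structures? The forecaster pictured O2 reaching over to H9 on the neighbouring ring carbon C9. It reasoned that O2, N7, C4, C9 and H9 would close a cyclic transition state in one motion.

Now read the drawing yourself. You have a four-membered ring that contains C4 and C9. C4 carries a cyclopropyl group and the nitrogen N7, and N7 holds two methyl groups, a formal positive charge and the negatively charged O2. On the right, the former H9 sits on O2, N7 has parted from C4, and the ring has a double bond between C4 and C9. H9-O2 forms, H9-C9 breaks, C4-N7 breaks, and C9-C4 rises to a double bond.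

The step drawn here, read from left to right, is a Cope elimination.

How high should the barrier be? The forecaster reasoned that two features would pull in opposite directions. C4 should gain partial positive character as C4-N7 stretches. The cyclopropyl group would donate strongly to that centre. The quaternary nature of C4 should help as well. Those effects should lower the barrier. The new double bond would have to sit inside a four-membered ring. The forecaster thought that the tightened angles at C4 and C9 would raise the barrier somewhat. The forecaster concluded that the lowering would outweigh the rise.

And the transition state? The hydrogen should sit about midway between C9 and O2. The forecaster guessed a length for H9-C9 and another for H9-O2. C4-N7 should be well stretched by then. The forecaster judged that such a structure would be central.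

What does the calculation make of all this? Take the bond that must break at the hydrogen: the optimised reactant has an H9-C9 distance of 1.10 Å at the reactant end of the path, and the saddle point has an H9-C9 distance of 1.31 Å at the transition state. The forecast of 1.32 Å for H9-C9 turned out 0.01 Å too long, which counts as a hit.

Now the oxygen side, where the new bond closes. The same structure has an H9-O2 distance of 1.29 Å. The forecast of 1.28 Å for H9-O2 turned out 0.01 Å too short, which counts as a hit. And where does H9 come to rest? The path ends with an H9-O2 distance of 0.98 Å at the product end of the path.

What about the nitrogen? The path opens with a C4-N7 distance of 1.56 Å at the reactant end of the path, and the saddle point has a C4-N7 distance of 2.22 Å at the transition state.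

How far has each bond come? By bond order is meant the Wiberg bond order in the IAO basis, by charge the IAO charge, at B3LYP-D3(BJ)/def2-SVP. In those terms, the saddle point has an H9-O2 bond order of 0.39 at the transition state, an H9-C9 bond order of 0.49 and a C4-N7 bond order of 0.32. The ring bond C9-C4 deserves a look as well: the same structure has a C9-C4 bond order of 1.29.

What happens on the two atoms of the nitrogen-oxide group? The calculation places -0.71 e on O2 at the reactant end of the path, then -0.50 e on O2 at the transition state. For the nitrogen, you find 0.27 e on N7 at the reactant end of the path, then 0.08 e on N7 at the transition state.

Put the bonds on one scale. H9-C9 has made 48% of its change in bond order, and H9-O2 has made 47% of its change in bond order. At the transition state, H9-C9 and H9-O2 are about equally far along, and along the path H9-C9 and H9-O2 change together. For the nitrogen bond, C4-N7 has made 62% of its change in bond order at the transition state. The three forming and breaking bonds have made 52% of their change in bond order on average. How many stages are there? The path has a single stage. The blind forecast that the transition state would be central holds: the transition state is central.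

Last comes the height. Unless something else is named, barriers are counted from the minimum at the reactant end of the path and given in electronic energy, in the gas phase, at B3LYP-D3(BJ)/def2-TZVP//B3LYP-D3(BJ)/def2-SVP. Set the two ends against each other and you get a reaction energy that comes to 1.8 kcal/mol between the minima at the two ends of the path, in electronic energy at B3LYP-D3(BJ)/def2-TZVP//B3LYP-D3(BJ)/def2-SVP in the gas phase. And how high is the saddle point above the reactant, method by method? Keeping the structures of the saddle point and of the minima on both sides as B3LYP-D3(BJ)/def2-SVP gave them, the barrier in electronic energy above the minimum at the reactant end of the path in the gas phase is 22.0 kcal/mol at B3LYP-D3(BJ)/def2-SVP, 25.5 kcal/mol at B3LYP-D3(BJ)/6-31G(d), 26.1 kcal/mol at PBE0-D3(BJ)/def2-TZVP, 27.2 kcal/mol at ωB97X-D/def2-SVP and 24.2 kcal/mol at B3LYP-D3(BJ)/def2-TZVP. The blind forecast of 24.0 kcal/mol for the barrier in electronic energy above the minimum at the reactant end of the path at B3LYP-D3(BJ)/def2-TZVP//B3LYP-D3(BJ)/def2-SVP in the gas phase turned out 0.2 kcal/mol too low, which counts as a hit.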